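`[H]/[C-:5]=[NH+:1]/[C:4](=O)CC(=O)NC`

What happens to this molecule in this step, and how high is its barrier?

Look at what sits on the reacting atoms C5, N1 and C4 in the drawing: `[H]/[C-:5]=[NH+:1]/[C:4](=O)CC(=O)NC>>[H]/[N:1]=[CH:5]/[C:4](=O)CC(=O)NC`. In this step, as in every member of its class, a carbon-carbon bond forms and a carbon-nitrogen bond breaks; the members are steps that start from one molecule, all from a public data set and recomputed here. For the class it counts which bonds change and which of them share an atom, nothing else in the molecule; no member has more than 10 non-hydrogen atoms.

The reactant is one open chain, and C5 stands at its end. C5 bears one hydrogen and the formal negative charge, and a double bond joins it to N1. N1 bears one hydrogen and the formal positive charge, and a single bond joins it to C4. Across the whole molecule the two formal charges cancel. C4 is a carbonyl carbon: it carries a doubly bonded oxygen and a methylene group. That methylene group links C4 to a second carbonyl carbon, part of an amide group whose nitrogen bears one hydrogen and one methyl group. As drawn, C5 stands two bonds away from C4, through N1.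

Both drawn changes meet at C4: C4-N1 breaks and C4-C5 forms in the same step. At the saddle point, the reacting atoms C4, C5 and N1 form a ring of three atoms. The new bond in the product joins C5 directly to the carbonyl carbon C4. C5 now bears a hydrogen, C4 and its double bond to N1, while N1 now has two neighbours, C5 and its hydrogen, and neither atom carries a formal charge.

Both barriers count from the minimum at the reactant end of the path, at B3LYP-D3(BJ)/def2-SVP, with geometries and harmonic frequencies of that level, as an ideal gas at 298.15 K and 1 atm; in this class one molecule passes through the saddle point. To reach a free energy of activation the electronic barrier is corrected for zero-point energy, for thermal enthalpy and, through minus the temperature times its change, for entropy. -0.8 kcal/mol: that is the correction of this step, whose barrier is 27.2 kcal/mol in electronic energy and 26.4 kcal/mol in free energy. 135 steps of the class are counted: their median correction is -1.6 kcal/mol, and four of five run from -3.1 kcal/mol to -0.2 kcal/mol; this step's correction lies inside that range. On a further step of the class take 1.6 kcal/mol off the electronic barrier and keep a margin of 1.5 kcal/mol: that held in at least four of five counted steps. On this step the rule predicts 25.6 kcal/mol, the calculation finds 26.4 kcal/mol, 0.8 kcal/mol away, inside the margin.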